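`[Cu:4]<-1(<-[CH2:2]=[CH:1]1COc1ccc(Br)cc1C(=O)c1cccnc1)([B:5]1OC(C)(C(C)(O1)C)C)<-[C:3]1N(C)C(C)=C(C)N1C`

A: The organic partner is an allyl aryl ether, and its alkene C1-C2 lies side-on on Cu4. The aryl ring carries a bromine and a ketone whose other side is a pyridine ring. Here is the step: `[Cu:4]<-1(<-[CH2:2]=[CH:1]1COc1ccc(Br)cc1C(=O)c1cccnc1)([B:5]1OC(C)(C(C)(O1)C)C)<-[C:3]1N(C)C(C)=C(C)N1C>>[Cu:4](<-[C:3]1N(C)C(=C(N1C)C)C)[C@H:1]([CH2:2][B:5]1OC(C)(C(C)(C)O1)C)COc1ccc(Br)cc1C(c1cccnc1)=O`

B: Cu4 also carries B5, the boron of a pinacol boryl group. In the starting complex Cu4 carries a tetramethyl imidazolylidene carbene.

A: Which atoms move?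

B: As drawn, C2-B5 forms while Cu4-B5 and Cu4-C2 break. What happens here is an insertion of an alkene into a copper-boron bond that leaves copper on the inner carbon.

A: The product then has C1 as a stereocentre carrying Cu4, C2, a hydrogen and the aryloxymethyl arm, with the boryl group on C2. The carbene stays on Cu4, and the ether, the bromine and the ketone pass through untouched. What about the opposite way of adding across the alkene?

B: The drawing fixed the direction of addition, the calculation did not choose it, and the direction with Cu4 on C2 is not told here.

A: The bromine, the ketone and the pyridine also sit in this molecule; did any of them get a turn with the copper?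

B: No other reactive group of the molecule was tested. Just this one step of the cycle was computed.

A: Which spin state applies?

B: All three points were calculated with paired spins, as a singlet.

A: What can you tell me about the shape along the way?

B: The structures and energies were obtained with OrbMol v2, a neural network potential; OrbMol v2 approximates ωB97M-V/def2-TZVPD, and a small network taught at this level on similar steps corrected energies and geometries alike. Cu4-B5 is 2.03 Å both in the reactant form and at the transition state.

A: And Cu4-C2, the other bond that breaks?

B: At the transition state Cu4-C2 measures 1.97 Å; it is 2.00 Å in the reactant form and 2.87 Å in the product form.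

A: What happens to the alkene carbons?

B: In the reactant form C1-C2 is 1.40 Å, at the transition state 1.47 Å, in the product form 1.56 Å. Cu4-C1 runs from 2.08 Å in the reactant form to 2.03 Å at the saddle point and to 1.96 Å in the product form.

A: And the carbene carbon on Cu4?

B: Cu4-C3 is 1.96 Å in the reactant form, 1.91 Å in the transition state and 1.93 Å in the product form.

A: How long is the new bond C2-B5 along the way?

B: No length is given for C2-B5 in the transition state, where the method is less sure. C2-B5 is 1.56 Å in the product form.

A: How does the energy run?

B: Gas-phase electronic energy is meant, measured from the starting form. The path crosses a saddle point 5.9 kcal/mol above the start. One starting conformer stands behind the barrier. The step ends 33.1 kcal/mol below its start. That leaves 39.0 kcal/mol for the reverse step.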